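`CC(=O)[C:4]#[N+:2][O-:7].CC(C)[C:1]#[CH:5]`

Two bonds have to be made, C4-C5 and O7-C1, and nothing drawn has to be cut. That much can be read from `CC(=O)[C:4]#[N+:2][O-:7].CC(C)[C:1]#[CH:5]>>CC(=O)[c:4]1[n:2][o:7][c:1](C(C)C)[cH:5]1`. The partner `CC(=O)[C:4]#[N+:2][O-:7]` carries an acetyl group on C4, which is joined to N2, and N2 bears O7 with its formal negative charge. The partner `[CH:5]#[C:1]C(C)C` is a terminal alkyne: C1 holds the isopropyl group and C5 holds a hydrogen. In the product `CC(=O)[c:4]1[cH:5][c:1](C(C)C)[o:7][n:2]1` the isopropyl carbon C1 is attached to O7, and C5 is attached to C4. At the saddle point the reacting atoms form a ring of five atoms.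

What has to be known before any barrier is quoted? The level at which the structures were found, and the zero of the count. The saddle point and the minima on both sides were optimised at B3LYP-D3(BJ)/def2-SVP, and every other level named below is a single point on those geometries. As for the convention, what follows is electronic energy at B3LYP-D3(BJ)/def2-SVP in the gas phase wherever nothing else is named, with each barrier counted from the separated molecules.

How high is the saddle point at the geometry's own level? The calculation finds a barrier in electronic energy above the separated molecules at B3LYP-D3(BJ)/def2-SVP in the gas phase that comes to 4.1 kcal/mol. And how much energy separates the two sides? The same treatment yields a reaction energy of -86.3 kcal/mol in electronic energy between the separate, relaxed molecules of the two sides at B3LYP-D3(BJ)/def2-SVP in the gas phase.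

What does one term of this level contribute to that number? Here, at B3LYP-D3(BJ)/def2-SVP, in electronic energy, the D3(BJ) dispersion term lowers the barrier, counted from the separated molecules, by 5.5 kcal/mol. Leaving the term out yields a barrier in electronic energy above the separated molecules at B3LYP/def2-SVP//B3LYP-D3(BJ)/def2-SVP in the gas phase that comes to 9.6 kcal/mol. For the two sides, this variant has a reaction energy of -80.5 kcal/mol in electronic energy between the separate, relaxed molecules of the two sides at B3LYP/def2-SVP//B3LYP-D3(BJ)/def2-SVP in the gas phase.

What does a different level make of the same structures? Take first the one with the compact basis set. On these structures comes a barrier in electronic energy above the separated molecules at M06-2X/6-31G(d)//B3LYP-D3(BJ)/def2-SVP in the gas phase that comes to 7.5 kcal/mol. Against the geometry's own level, going from B3LYP-D3(BJ)/def2-SVP to M06-2X/6-31G(d)//B3LYP-D3(BJ)/def2-SVP, in electronic energy in the gas phase, raises the barrier, counted from the separated molecules, by 3.4 kcal/mol. The two sides are then separated by a reaction energy of -94.9 kcal/mol in electronic energy between the separate, relaxed molecules of the two sides at M06-2X/6-31G(d)//B3LYP-D3(BJ)/def2-SVP in the gas phase.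

And with the extended basis set? On the same geometries comes a barrier in electronic energy above the separated molecules at M06-2X/6-311+G(d,p)//B3LYP-D3(BJ)/def2-SVP in the gas phase that comes to 9.7 kcal/mol, and beside it stands a reaction energy of -87.9 kcal/mol in electronic energy between the separate, relaxed molecules of the two sides at M06-2X/6-311+G(d,p)//B3LYP-D3(BJ)/def2-SVP in the gas phase. Which way, and by how much, against the starting level? In the computed numbers, going from B3LYP-D3(BJ)/def2-SVP to M06-2X/6-311+G(d,p)//B3LYP-D3(BJ)/def2-SVP, in electronic energy in the gas phase, raises the barrier, counted from the separated molecules, by 5.6 kcal/mol.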